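`C/[C:9](O)=[CH:1]\C[C@H:4](C)[CH:5]=O`

A hydroxyl group and a methyl group sit on C9, and a formyl group and a methyl group sit on C4, in the step `C/[C:9](O)=[CH:1]\C[C@H:4](C)[CH:5]=O>>C[C@:9](O)([CH:5]=O)[C@H:1]1C[C@@H:4]1C`. Steps of two public data sets, computed anew, with the same pattern of forming, breaking and order-changing bonds between the same elements make up its class. The reactant is an open-chain enol that also holds an aldehyde. C9 is the enol carbon, and a double bond joins it to C1, which carries one hydrogen. A methylene group links C1 to C4, so a single carbon separates these two atoms. C4 is a stereocentre that bears one hydrogen besides its methyl group. C5 is the aldehyde carbon, bonded to C4 and carrying one hydrogen and the carbonyl oxygen. The five-carbon backbone therefore runs from C9 through C1, the methylene carbon and C4 to C5, and the reacting atoms are C1, C4, C5 and C9. Two bonds form and one breaks in this step, and a fourth bond changes its order. C4-C5 breaks, so the formyl group leaves C4. C9-C5 forms, so that same formyl group is attached to C9 in the product. C4-C1 forms, and C9-C1 drops to a single bond. At the transition state, the reacting atoms form a ring of four atoms. No hydrogen atom changes its position, and both oxygen atoms stay on their carbons, so reactant and product are isomers. The product is a cyclopropane, whose new ring of three atoms consists of C1, C4 and the methylene carbon. Outside that ring, C9 is a new stereocentre that bears the hydroxyl, methyl and formyl groups and is bonded to C1. On geometries from B3LYP-D3(BJ)/def2-SVP throughout: electronic energies in the gas phase, with barriers from the minimum at the reactant end of the path. At B3LYP/def2-SVP this step's barrier is 69.5 kcal/mol, at B3LYP-D3(BJ)/def2-SVP 68.6 kcal/mol: a move by -0.9 kcal/mol. The class's own record, 256 steps computed alike: a median move of -0.5 kcal/mol, eight of ten from -1.8 kcal/mol to +0.2 kcal/mol: this step lies inside that span. A small median move, -0.5 kcal/mol: what counts on a next step of this class computed alike is the allowance, 1.3 kcal/mol around the barrier at B3LYP/def2-SVP with the median added: it held in eight of ten or more of these steps. For this step too the sum came within the allowance: 69.0 kcal/mol, 0.4 kcal/mol from its barrier at B3LYP-D3(BJ)/def2-SVP; without the median added the miss is 0.9 kcal/mol; this step is itself among the 256 steps counted.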